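`C[C:2]#[N+:7][N-:6][CH:9]=[C:4](C)[CH3:3]`

As drawn, the nitrile carbon C2 carries a methyl group, its neighbour N7 bears the formal positive charge, and N6, with the formal negative charge, is joined to C9, a vinyl carbon with one hydrogen; C9 is doubly bonded to C4, which carries two methyl groups, one of them C3, the carbon that holds H3: `C[C:2]#[N+:7][N-:6][CH:9]=[C:4](C)[CH3:3]>>C/[CH:2]=[N:7]/[N:6]=[CH:9]\[C:4](C)=[CH2:3]`. As drawn, from left to right, this step is a [1,6] shift of hydrogen from a methyl group, cis to the dipole on the far carbon of the vinyl group, to the nitrile carbon of an N-vinyl nitrile imine, giving an azine. This shift is one of two rival steps of this nitrile imine, and this calculation does not show it to beat the other, ring closure to a 4H-pyrazole. The reactant is the nitrile imine, and the product is the azine. H3 passes from C3 to C2: the H3-C3 bond breaks and the H3-C2 bond forms. C3-C4 rises to a double bond, C9-N6 rises to a double bond, and C4-C9 drops to a single bond. N7-C2, triple in the nitrile imine, is drawn double in the azine, which carries no formal charges. In the azine, C2 bears the methyl group and the former H3, and C3 is a methylene end. Every barrier is taken from the reactant at its lowest located minimum; the geometries are those optimised in the gas phase, and a solvent model enters by single-point energies on them; the level is B3LYP-D3(BJ)/def2-SVP throughout, and the kind of energy is electronic. For this step a barrier of 25.9 kcal/mol in the gas phase stands beside one of 25.1 kcal/mol in a conductor-like polarizable continuum model of acetonitrile, a shift of -0.8 kcal/mol with the change of medium. With 99 steps of this class counted, a median shift of -0.7 kcal/mol is found, and a span of -1.1 kcal/mol to -0.3 kcal/mol for eight of ten; this step is one of the counted; it lies within that span. Should a further step of the class come up, the class's rule gives that step's barrier in the conductor-like model of acetonitrile as the one in the gas phase less 0.7 kcal/mol, the margin being 0.4 kcal/mol, the span's greatest distance from the median; the margin tells how well the one medium's barrier can stand in for the other's, nothing on the continuum model's accuracy; with 0.4 kcal/mol of margin on 0.7 kcal/mol, eight cases of ten share the sign of the shift, while its size runs from -1.1 kcal/mol to -0.3 kcal/mol: which way is settled, how far is not. This step's barrier by the rule is 25.9 kcal/mol less 0.7 kcal/mol, which is 25.2 kcal/mol; the barrier computed in the conductor-like model of acetonitrile is 25.1 kcal/mol; the gap, 0.1 kcal/mol, lies inside the margin; had nothing been taken off, 0.8 kcal/mol would lie between the two.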